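`COc1cccc([C:2]2=[C:1](C(F)(F)F)[CH2:8][C:3](=[O:6])[CH2:4]2)c1>>COc1cccc([C:2]([C:1](C(F)(F)F)=[CH2:8])=[CH2:4])c1.[C-:3]#[O+:6]`

`N#Cc1cccc([C:2]2=[C:1](C(F)(F)F)[CH2:8][C:3](=[O:6])[CH2:4]2)c1>>N#Cc1cccc([C:2]([C:1](C(F)(F)F)=[CH2:8])=[CH2:4])c1.[C-:3]#[O+:6]`

Read from left to right, both reactions drawn here are of one class: each is a cheletropic loss of carbon monoxide from a cyclic ketone to a diene.

Common to the 3-methoxyphenyl member and the 3-cyanophenyl member is the ring that reacts and every bond change within it. Each reactant is a five-membered cyclic ketone with one carbon-carbon double bond in the ring. Going round that ring from the carbonyl carbon C3, the atoms are the methylene carbon C4, the alkene carbons C2 and C1, and the methylene carbon C8, which is bonded to C3. C3 carries the carbonyl oxygen O6, C1 bears a trifluoromethyl group, and C2 bears a substituted phenyl ring. Two bonds break, C8-C3 and C4-C3, and no bond forms between atoms that were unbonded. C8-C1 and C2-C4 each rise to a double bond, C3-O6 rises to a triple bond, and C1-C2 drops to a single bond. The one group that differs is the aryl group on C2: a 3-methoxyphenyl ring in the 3-methoxyphenyl member, a 3-cyanophenyl ring in the 3-cyanophenyl member. This ring is attached directly to C2, an atom of two bonds that change order. The methoxy or cyano substituent itself stands further off, on the phenyl ring with one ring carbon between its point of attachment and the ring carbon bonded to C2. The products are carbon monoxide, made up of C3 and O6, and an open-chain diene with methylene ends at C8 and C4, in which C1 keeps the trifluoromethyl group and C2 keeps the aryl group.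

Electronic energy and the gas phase apply to every barrier here; both members' barriers are counted from the reactant at its lowest located minimum; the geometries come from B3LYP-D3(BJ)/def2-SVP for both levels; two barriers that lie 1.0 kcal/mol or less apart count as too close to call.

At B3LYP-D3(BJ)/def2-SVP the calculation gives 55.9 kcal/mol for the 3-methoxyphenyl member and 54.8 kcal/mol for the 3-cyanophenyl member; the gap is 1.1 kcal/mol, and the lower barrier is the 3-cyanophenyl member's.

At B3LYP-D3(BJ)/def2-TZVP, the 3-methoxyphenyl member has a barrier of 52.2 kcal/mol and the 3-cyanophenyl member one of 51.2 kcal/mol; with 1.0 kcal/mol between the two, the barriers are too close to call.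

From B3LYP-D3(BJ)/def2-SVP to B3LYP-D3(BJ)/def2-TZVP the 3-methoxyphenyl member's barrier moves by -3.7 kcal/mol and the 3-cyanophenyl member's by -3.6 kcal/mol; with its sign, as the 3-cyanophenyl member's barrier less the 3-methoxyphenyl member's, the gap reads -1.1 kcal/mol and then -1.0 kcal/mol: a move of 0.1 kcal/mol.

With 320 pairs of 264 reactions of this class counted, the sizes of the moves have these medians: 3.4 kcal/mol for a barrier, 0.2 kcal/mol for a gap; for eight of ten gaps the move is 0.5 kcal/mol or less; 131 of the pairs have a gap that is called at B3LYP-D3(BJ)/def2-SVP: at B3LYP-D3(BJ)/def2-TZVP the order is kept in 107 of these, turned round in none and too close to call in 24; the class's count takes in this pair too.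

For a further pair of this class, the gap at B3LYP-D3(BJ)/def2-SVP carries over to B3LYP-D3(BJ)/def2-TZVP as it is, within 0.5 kcal/mol in eight cases of ten; a single barrier is another matter: its median move, 3.4 kcal/mol, is at least twice the gap's, 0.2 kcal/mol; none of these numbers says how accurate either level is.

Worked on this pair: a move of 0.1 kcal/mol, within the allowance of 0.5 kcal/mol; and the order that is called at B3LYP-D3(BJ)/def2-SVP cannot be called at B3LYP-D3(BJ)/def2-TZVP.

How often such an estimate holds was counted on some computed cases of the class; for further cases it may hold less often.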